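`C[CH:5]=[N+:4]=[N-:6].C[Si](C)(C)OC[C:3]#[CH:8]`

Start with the ring of five atoms in which the bonds change, and keep your eye on it: C5, N4, N6, C3 and C8. Here is the reaction as drawn, so that you can find each of them yourself: `C[CH:5]=[N+:4]=[N-:6].C[Si](C)(C)OC[C:3]#[CH:8]>>C[Si](C)(C)OC[C:3]1=[CH:8][C@@H:5](C)[N:4]=[N:6]1`. On the left you have two molecules, `CC=[N+]=[N-]` and `C#CCO[Si](C)(C)C`. The step drawn here, read from left to right, is a 1,3-dipolar cycloaddition of a diazo compound to an alkyne.

Take the diazo compound. C5 carries a methyl group and one hydrogen, and it is bonded to N4, the middle nitrogen, which has the positive formal charge. N6, the terminal nitrogen, has the negative formal charge. Now turn to the alkyne. C3 and C8 share the triple bond. C8 is the terminal carbon with its hydrogen, and C3 carries the methylene group that leads through an oxygen to the trimethylsilyl group.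

Read across the arrow and you can work out the changes for yourself. Two bonds form, C5-C8 and N6-C3, and a ring closes. C5-N4 drops to a single bond. C8-C3, a triple bond on the left, is a double bond on the right. In the drawn ring, C3 keeps its side chain, C8 its hydrogen and C5 its methyl group. The silicon-oxygen bond is drawn alike on both sides.

Now you follow the path, and you need two conventions for that. What follows is electronic energy at B3LYP-D3(BJ)/def2-SVP in the gas phase, with each barrier counted from the complex of the two partners, wherever nothing else is named. Bond orders are Wiberg bond orders in the IAO basis. Watch the atom pairs C5-C8 and N6-C3. 2% into the stretch of the path in which the bonds change, the electronic energy at B3LYP-D3(BJ)/def2-SVP in the gas phase stands at 7.9 kcal/mol above the complex of the two partners; C5-C8 is 2.60 Å long (bond order 0.07), N6-C3 is 2.65 Å long (0.05).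

Where on the path does the transition state lie? The transition state comes at 29% of the stretch of the path in which the bonds change. How high does the path climb there? The calculation finds a barrier that comes to 13.9 kcal/mol above the complex of the two partners, in electronic energy at B3LYP-D3(BJ)/def2-SVP in the gas phase. Beside it stands a barrier that comes to 15.6 kcal/mol above the complex of the two partners, in electronic energy at ωB97M-V/def2-TZVP//B3LYP-D3(BJ)/def2-SVP in the gas phase. Is this transition state early or late? Early or late is judged here by the bond orders: on average the two forming bonds have come 25% of their way at the transition state (early under 40%, late over 60%), which makes it early; the place on the way, in per cent of the stretch, is a second measure. The path runs in one stage.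

Now look again at C5-C8 and N6-C3, at a point beyond the transition state. 74% into the stretch of the path in which the bonds change, the electronic energy at B3LYP-D3(BJ)/def2-SVP in the gas phase stands at 19.2 kcal/mol below the complex of the two partners; C5-C8 is 1.64 Å long (bond order 0.92), N6-C3 is 1.94 Å long (0.72). From the point at 74% of that stretch the energy has 34.1 kcal/mol yet to fall to the minimum at the product end of the path. The step has a reaction energy of -53.3 kcal/mol between the minima at the two ends of the path, in electronic energy at B3LYP-D3(BJ)/def2-SVP in the gas phase.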